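`COC[C:3](=[O:5])[C@H:6](C)[Si:1](C)(C)C`

Start with the ketone and what sits around its carbonyl: C3 is the carbonyl carbon, doubly bonded to O5, and its two other neighbours are a methoxymethyl group and C6, while C6 carries a hydrogen, a methyl group and a trimethylsilyl group through Si1. As drawn, the step takes this ketone to a silyl enol ether: `COC[C:3](=[O:5])[C@H:6](C)[Si:1](C)(C)C>>COC/[C:3]([O:5][Si:1](C)(C)C)=[CH:6]\C`. As drawn, from left to right, this step is a 1,3-shift of a silyl group from carbon to oxygen.

Si1 carries three methyl groups, and all three stay on it from one side of the arrow to the other. In the ketone, C6 is a stereocentre with four different groups on it: hydrogen, methyl, Si1 and C3. O5 has C3 as its one neighbour. Both molecules are neutral, with no formal charge on any atom, and they are isomers. The atoms C6, C3 and O5 form a chain, and Si1 changes from one end of that chain to the other. Si1-C6 breaks. Si1-O5 forms. C6-C3 rises to a double bond. C3-O5 drops to a single bond. The methoxymethyl group stays on C3, and none of its own bonds change.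

The product has a new carbon-carbon double bond between C3 and C6 and a new silicon-oxygen bond at O5. C3 now bears O5 and the methoxymethyl group, C6 bears a hydrogen and a methyl group, and the stereocentre is gone. The double bond is drawn with that methyl group on the same side as the methoxymethyl group.

The geometries come from B3LYP-D3(BJ)/def2-SVP; the barriers, electronic energies in the gas phase, count from the reactant at its lowest located minimum. -3.4 kcal/mol: by so much this step's barrier moves from B3LYP-D3(BJ)/def2-SVP, 33.5 kcal/mol, to ωB97M-V/def2-TZVP, 30.1 kcal/mol. Its class, 83 steps computed alike, has a median of -3.5 kcal/mol for that change, with eight of ten from -4.1 kcal/mol to -2.8 kcal/mol: this step lies inside that span. A next step of this class computed alike: its barrier at B3LYP-D3(BJ)/def2-SVP plus the class's median, give or take 0.7 kcal/mol, is what to expect at ωB97M-V/def2-TZVP: it held in eight of ten or more of these steps. This step's own sum, 30.0 kcal/mol, misses its barrier at ωB97M-V/def2-TZVP by 0.1 kcal/mol: within the allowance; without the median added the miss is 3.4 kcal/mol; this step is one of the 83 steps counted.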